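Start with me at the reactant end of the path, with the two molecules as drawn. The reaction runs `O=C1CC[N+:3](=[CH2:7])[N-:6]1.COC(=O)CC[C:9]#[CH:4]>>COC(=O)CC[C:9]1=[CH:4][CH2:7][N:3]2CCC(=O)[N:6]21`.

Read the left side with care. One molecule, `[CH2:7]=[N+:3]1CCC(=O)[N-:6]1`, is a five-membered ring, and you can count its atoms: N3, N6, the carbonyl carbon and two methylene carbons. N3 carries the formal plus charge and a double bond out of the ring to the methylene carbon C7. N6 carries the formal minus charge and is bonded both to N3 and to the carbonyl carbon. The other molecule, `[CH:4]#[C:9]CCC(=O)OC`, is a methyl ester whose chain ends in a triple bond. C9 carries the chain, and C4 is the terminal carbon with its hydrogen.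

The step drawn here, read from left to right, is a 1,3-dipolar cycloaddition of an azomethine imine to an alkyne.

Now move your eye across the arrow. Two bonds form, C7-C4 and N6-C9. A new five-membered ring closes, built from C7, C4, C9, N6 and N3, and it shares both nitrogens with the old ring. C7-N3 drops to a single bond. C4-C9, triple on the left, is drawn double on the right, and C4 keeps its hydrogen. The formal charges on N3 and N6 are gone from the right side. The ester group stays on its chain on C9, and you will find none of its bonds among those that change.

Two conventions cover what comes next. For the energies, unless something else is named, barriers are counted from the complex of the two partners and given in electronic energy, in the gas phase, at B3LYP-D3(BJ)/def2-SVP. The bond orders are of Wiberg's kind, in the IAO basis.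

Now follow the path. Where does the transition state lie? The transition state is reached at 33% of the stretch of the path in which the bonds change.

How high is that pass? The calculation gives a barrier of 13.0 kcal/mol at B3LYP-D3(BJ)/def2-SVP in the gas phase, in electronic energy, above the complex of the two partners. Beside it stands a barrier of 16.4 kcal/mol at ωB97M-V/def2-TZVP//B3LYP-D3(BJ)/def2-SVP in the gas phase, in electronic energy, above the complex of the two partners.

And how far have the forming bonds come at that point? At the transition state the two forming bonds stand, on average, at 28% of their change in bond order; under 40% counts as early and over 60% as late, so it is early; the per cent of the stretch measures something else, the place on the way.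

Here is a plain statement for you to keep in mind: along the path the bonds change in one stage.

Do C7-C4 and N6-C9 change together, or one after the other? Along the path C7-C4 changes before N6-C9. C7-C4 is half changed at 40% of the stretch of the path in which the bonds change, and N6-C9 is half changed at 63% of that stretch.

Keep your eye on C7-C4 and N6-C9 as you go on: 49% into the stretch of the path in which the bonds change, the electronic energy at B3LYP-D3(BJ)/def2-SVP in the gas phase stands at 7.7 kcal/mol above the complex of the two partners; C7-C4 is 1.86 Å long (bond order 0.67), N6-C9 is 2.26 Å long (0.38).

Take the same two bonds, C7-C4 and N6-C9, once more: 97% into that stretch the energy stands at -38.4 kcal/mol; C7-C4 is 1.53 Å long (bond order 1.00), N6-C9 is 1.54 Å long (0.96).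

The path goes on beyond the point at 97% of that stretch: the energy there is still 11.5 kcal/mol above the minimum at the product end of the path. For the step as drawn, the calculation finds a reaction energy of -49.9 kcal/mol at B3LYP-D3(BJ)/def2-SVP in the gas phase, in electronic energy, between the minima at the two ends of the path.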